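The acetyl member runs as `C/[N+:9]([CH2-:4])=[CH:8]/[C:1](C)=[O:10].Br[C:7]#[CH:3]>>C[N:9]1[CH2:4][C:7](Br)=[CH:3][C@H:8]1[C:1](C)=[O:10]`. In `[CH2-:4]/[N+:9](C)=[CH:8]\[C:1](C)=[O:10]`, N9 carries a methyl group and links C4, a methylene end, to C8, which bears an acetyl group. In `[CH:3]#[C:7]Br`, bromine sits on C7 and hydrogen on C3. Two bonds form, C8-C3 and C4-C7, and a five-membered ring closes through N9. The methyl member starts from `[CH2-:4]/[N+:9](C)=[CH:8]\C`, with a methyl group on C8 in place of the acetyl group, and meets the same bromoalkyne. The changed group sits on C8, an atom that gains a bond.

The forecaster reasoned that a methyl group on C8 would raise the filled orbital of the ylide and sharpen its interaction with the empty orbital of the alkyne. It reasoned that an acetyl group would lower that filled orbital and spread the negative charge onto its oxygen. The forecaster argued that this conjugation would have to be paid back as the C8-C3 bond formed. The forecaster expected the methyl member to have the lower barrier. The forecaster expected the bias from C8 to show only in part at the transition state because it judged the bromoalkyne weakly polarized.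

What follows is electronic energy at ωB97M-V/def2-TZVP on geometries from B3LYP-D3(BJ)/def2-SVP in the gas phase, with each barrier counted from the separated molecules, wherever nothing else is named. The blind forecast that the methyl member would have the lower barrier holds: the barrier in electronic energy above the separated molecules at ωB97M-V/def2-TZVP//B3LYP-D3(BJ)/def2-SVP in the gas phase for the acetyl member, 5.1 kcal/mol, is higher than that for the methyl member, -0.1 kcal/mol. As for the size of the effect, the blind forecast of 2.5 kcal/mol for the gap by which the methyl member would lie below the other, both barriers taken in electronic energy above the separated molecules at ωB97M-V/def2-TZVP//B3LYP-D3(BJ)/def2-SVP in the gas phase, came out 2.7 kcal/mol too small. In the calculation, the barrier in electronic energy above the separated molecules at ωB97M-V/def2-TZVP//B3LYP-D3(BJ)/def2-SVP in the gas phase of the methyl member lies 5.2 kcal/mol below that of the acetyl member.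

Each transition state is next taken bond by bond. Bond orders are Wiberg bond orders in the IAO basis, at B3LYP-D3(BJ)/def2-SVP. The transition state is early in both members. The transition state of the acetyl member has the s-cis shape. The carbon carrying the changed group is C8. At the new bond to that carbon, the share of its change in bond order that C8-C3 has made at the transition state of the acetyl member, 17%, and that at the transition state of the methyl member, 13%, are about the same. At the other end of the chain, the share of its change in bond order that C4-C7 has made at the transition state of the acetyl member, 24%, is larger than that at the transition state of the methyl member, 16%. The mean share of their change in bond order that the two forming bonds have made at the transition state of the acetyl member, 20%, is larger than that at the transition state of the methyl member, 14%. At the transition state of the methyl member, C4-C7 and C8-C3 are about equally far along. On the evenness of the two bond changes, the synchronicity at the transition state of the methyl member, 0.90, is larger than that at the transition state of the acetyl member, 0.82.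

The step ends at `CC(=O)[C@@H]1C=C(Br)CN1C` and `C[C@@H]1C=C(Br)CN1C`, and the reaction energy in electronic energy between the separate, relaxed molecules of the two sides at ωB97M-V/def2-TZVP//B3LYP-D3(BJ)/def2-SVP in the gas phase for the acetyl member, -78.1 kcal/mol, is higher than that for the methyl member, -92.8 kcal/mol. A last pair of barriers completes the comparison: the barrier in electronic energy above the separated molecules at B3LYP-D3(BJ)/def2-SVP in the gas phase for the acetyl member, 1.8 kcal/mol, is higher than that for the methyl member, -2.7 kcal/mol.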